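Which atoms make up the ring in which the bonds change, and what entitles anyone to name them? The drawing has to answer that: `CS(=O)(=O)n1[cH:7][cH:3][cH:5][cH:4]1.C1CC([CH:9]=[O:2])C1>>CS(=O)(=O)N1[C@H:7]2[CH:3]=[CH:5][C@@H:4]1[O:2][C@H:9]2C1CCC1`. The step drawn here, read from left to right, is a hetero-Diels-Alder reaction of a diene with a heterodienophile. Walk around the reacting atoms at the saddle point and you pass C7, C3, C5, C4, O2 and C9, a ring of six atoms, and this transition state is exo. Two bonds form, C7-C9 and C4-O2. C3-C5 rises to a double bond, while C7-C3, C5-C4 and C9-O2 each drop to a single bond.

What do we need to know next? The saddle point and the minima on both sides were optimised at B3LYP-D3(BJ)/def2-SVP in gas phase, and every other level here is a single point on those geometries. So a sceptic has two questions. How high is the barrier at the level that found the structures? And how far does the number differ from level to level? One convention comes ahead of any energy: unless the sentence names something else, read every energy as electronic energy at B3LYP-D3(BJ)/def2-SVP in the gas phase and every barrier as measured from the separated molecules.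

For the level that found the geometry, the calculation gives a 26.7 kcal/mol barrier in electronic energy above the separated molecules at B3LYP-D3(BJ)/def2-SVP in the gas phase. Take the next level, and the step has a 35.8 kcal/mol barrier in electronic energy above the separated molecules at B3LYP/6-31G(d)//B3LYP-D3(BJ)/def2-SVP in the gas phase. Another functional name brings a 23.1 kcal/mol barrier in electronic energy above the separated molecules at PBE0-D3(BJ)/def2-SVP//B3LYP-D3(BJ)/def2-SVP in the gas phase. The next entry is a 27.8 kcal/mol barrier in electronic energy above the separated molecules at ωB97X-D/def2-SVP//B3LYP-D3(BJ)/def2-SVP in the gas phase. The last level yields a 29.7 kcal/mol barrier in electronic energy above the separated molecules at ωB97M-V/def2-TZVP//B3LYP-D3(BJ)/def2-SVP in the gas phase.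

What about the two ends of the step, the separated molecules and the product? Here the geometry's own level gives a reaction energy that comes to 10.7 kcal/mol in electronic energy between the separate, relaxed molecules of the two sides at B3LYP-D3(BJ)/def2-SVP in the gas phase. In the same order of levels, we then find a reaction energy that comes to 16.8 kcal/mol in electronic energy between the separate, relaxed molecules of the two sides at B3LYP/6-31G(d)//B3LYP-D3(BJ)/def2-SVP in the gas phase. Next stands a reaction energy that comes to 3.3 kcal/mol in electronic energy between the separate, relaxed molecules of the two sides at PBE0-D3(BJ)/def2-SVP//B3LYP-D3(BJ)/def2-SVP in the gas phase. The calculation continues with a reaction energy that comes to 6.8 kcal/mol in electronic energy between the separate, relaxed molecules of the two sides at ωB97X-D/def2-SVP//B3LYP-D3(BJ)/def2-SVP in the gas phase. Last comes a reaction energy that comes to 7.4 kcal/mol in electronic energy between the separate, relaxed molecules of the two sides at ωB97M-V/def2-TZVP//B3LYP-D3(BJ)/def2-SVP in the gas phase.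

Back to the barrier, then: how large is each difference from the geometry's own level, and in which direction? Begin with the first single point: from B3LYP-D3(BJ)/def2-SVP to B3LYP/6-31G(d)//B3LYP-D3(BJ)/def2-SVP the barrier, counted from the separated molecules, rises by 9.1 kcal/mol; both barriers are in electronic energy in the gas phase. For the second, from B3LYP-D3(BJ)/def2-SVP to PBE0-D3(BJ)/def2-SVP//B3LYP-D3(BJ)/def2-SVP the barrier, counted from the separated molecules, falls by 3.6 kcal/mol; both barriers are in electronic energy in the gas phase. For the third, from B3LYP-D3(BJ)/def2-SVP to ωB97X-D/def2-SVP//B3LYP-D3(BJ)/def2-SVP the barrier, counted from the separated molecules, rises by 1.1 kcal/mol; both barriers are in electronic energy in the gas phase. And for the fourth, from B3LYP-D3(BJ)/def2-SVP to ωB97M-V/def2-TZVP//B3LYP-D3(BJ)/def2-SVP the barrier, counted from the separated molecules, rises by 3.0 kcal/mol; both barriers are in electronic energy in the gas phase.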